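The forecaster could see the structures, the bonds that change, the level, the medium and the question. It could see no number from the calculation. I start from that same position and read the drawing: `C(O)(Cc1cccc(NC(=O)N[c:5]2c(F)cc([cH:8][cH:1]2)Oc2ccnc(c2)C(NC)=O)c1)=O.[CH3:2]>>c1c(OC2C=C(F)[C:5]([C@@H:1]([CH3:2])[CH:8]=2)NC(Nc2cccc(c2)CC(O)=O)=O)cc(C(NC)=O)nc1`

The methyl radical is C2. C1 is a ring CH that lies between C5 and C8. C5 carries the urea nitrogen. The fluorine sits on the ring carbon next to C5, and the aryloxy oxygen sits on the ring carbon next to C8. I count one new bond, C1-C2. In the drawn product, C1 bears a hydrogen and the methyl group, C1-C5 and C8-C1 are single bonds, and the radical centre is on C5.

The change drawn is an attack of a small carbon radical at a ring carbon of a six-membered aromatic ring.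

Now I follow the forecast. The forecaster assumed an unactivated benzene ring as its reference. The forecaster reasoned that the lone pair of the urea nitrogen would stabilise the developing radical. The aryloxy oxygen should give a smaller further benefit. The forecaster judged that the fluorine would act through a mild inductive effect. The forecaster assumed that this electron withdrawal would do no harm with a slightly nucleophilic methyl radical. The forecaster reasoned that a small attacking group would pay little penalty at a ring CH. The forecaster argued that dispersion attraction to the large substrate would trim the barrier a little. The forecaster concluded that the barrier should fall slightly below the benzene reference. The forecaster expected an early transition state with a long forming bond.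

Now I turn to the calculation. Counting starts at the isolated molecules, in gas-phase electronic energy. The source of both energies and geometries is a neural network potential named OrbMol v2.

I commit to the height of the step before anything else. The calculation gives the step a barrier of 6.0 kcal/mol. The blind forecast of 8.0 kcal/mol for the barrier turned out 2.0 kcal/mol too high. A single initial conformer underlies the barrier.

I compare the two sides next. Here I write down a reaction energy of -19.3 kcal/mol, between the separated, relaxed molecules of both sides.

Now I go to the ring bonds at the attacked carbon, one at a time. For the bond toward the nitrogen-bearing carbon, I note C1-C5 measuring 1.39 Å at the reactant end of the path, C1-C5 measuring 1.42 Å at the saddle and C1-C5 measuring 1.50 Å at the path's end. For the bond on the other side, I note C8-C1 measuring 1.39 Å at the path's reactant end, C8-C1 measuring 1.41 Å in the transition state and C8-C1 measuring 1.50 Å at the end of the path.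

One bond remains, the new one. I read C1-C2 measuring 1.54 Å at the path's product end and C1-C2 measuring 2.20 Å in the transition state. The guess of 2.27 Å for C1-C2 was 0.07 Å too long. The potential stands in for ωB97M-V with def2-TZVPD. The energy of the separated reactants was raised by four tenths of a kcal/mol, to agree with DFT on like steps.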